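In the reaction `C/[N+:5]([CH2-:9])=[CH:8]/C#N.C[Se][CH:6]=[CH2:2]>>C[Se][C@H:6]1[CH2:9][N:5](C)[C@@H:8](C#N)[CH2:2]1`, which bonds have to change, and how high is the barrier?

Start with the bonds. Two have to be made, C8-C2 and C9-C6, nothing has to break outright, and C2-C6 and N5-C8 each drop to a single bond.

Now see where those atoms sit. One reactant is `[CH2-:9]/[N+:5](C)=[CH:8]\C#N`, an azomethine ylide. Its N5 carries a methyl group and a formal positive charge, is drawn with a double bond to C8, and has a single bond to C9, a methylene end with a formal negative charge. C8 holds one hydrogen and the cyano group. The other reactant is `[CH2:2]=[CH:6][Se]C`, methyl vinyl selenide. Its C6 holds the selenium with its methyl group and is drawn with a double bond to C2, the terminal methylene carbon.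

Read the two molecules against each other. The ylide offers its two carbon ends, C8 and C9, on either side of N5, and the vinyl unit offers C2 and C6. The pairing as drawn joins C8 to the terminal carbon C2 and C9 to the selenium-bearing carbon C6. Walk from C6 through C9, N5, C8 and C2 and back to C6, and a ring closes, so the product `C[Se][C@@H:6]1[CH2:2][C@H:8](C#N)[N:5](C)[CH2:9]1` is a five-membered ring, a pyrrolidine. The methyl group stays on N5, the cyano group stays on C8, and the methylseleno group stays on C6. C2 links C6 to C8 as a ring methylene group, and C9 links C6 to N5 as another. C6 and C8 are the two stereocentres as drawn.

The transition state between these structures has the exo shape. How high does it stand?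

Each number in a solvent rests on single points at the gas-phase geometries, in electronic energy at B3LYP-D3(BJ)/def2-SVP, and is set against the gas phase; the barrier is counted from the complex of the two partners; up to 0.5 kcal/mol counts as about the same. For this exo transition state the calculation finds a barrier of 8.4 kcal/mol in the gas phase. The conductor-like model raises the barrier by 0.9 kcal/mol in acetonitrile and raises it by 0.5 kcal/mol in toluene: the second counts as about the same as in the gas phase. SMD raises the barrier by 1.0 kcal/mol in acetonitrile and raises it by 0.5 kcal/mol in toluene: the second counts as about the same as in the gas phase. The conductor-like model and SMD lie within 0.5 kcal/mol of each other in the barrier, for each solvent. The charges are IAO charges. As drawn, the labelled atoms are C2 and C6 of the vinyl unit and C8, N5 and C9 of the ylide, and at them C8-C2 and C9-C6 form while C2-C6 and N5-C8 each drop to a single bond. Signs aside, the labelled atoms bear 0.17 e less charge at the transition state than at the reactant end of the path. In every 100 steps computed alike whose labelled atoms bear over 0.10 e less charge, signs aside, at the transition state, acetonitrile in the conductor-like model lowers the barrier in 31, raises it in 32 and leaves it about the same in 37: this step belongs to the 32 with the higher barrier; in SMD acetonitrile raises this step's barrier.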